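In `CC(=O)/[CH:3]=[N+:5](/C)[O-:8].C[C:2]1=[CH:7]C1>>CC(=O)[C@H:3]1[N:5](C)[O:8][C@@:2]2(C)C[C@@H:7]12`, C3-C7 forms, O8-C2 forms, C3-N5 drops to a single bond and C7-C2 drops to a single bond. As drawn, from left to right, this step is a 1,3-dipolar cycloaddition of a nitrone to an alkene. The group on the reacting carbon of the ring sits under the dipole's middle atom, and the ring that holds the reacting double bond points away from that atom. The left side holds two separate molecules. In the nitrone, N5 carries a formal positive charge and O8 a formal negative charge. C3 bears an acetyl group and one hydrogen, and N5 bears a methyl group. The alkene is methylcyclopropene, a three-membered carbon ring with its double bond between C2 and C7. C2 bears a methyl group, C7 bears one hydrogen, and the third ring atom is a methylene carbon. The right side is one neutral bicyclic molecule. Its five-membered ring runs through C3, N5, O8, C2 and C7, and it shares the bond between C2 and C7 with the three-membered ring. In this product, C2 has four neighbours other than hydrogen: O8, C7, the methylene carbon and the methyl carbon. N5 has three single bonds, to C3, to O8 and to its methyl group. C7 has C3, C2, the methylene carbon and one hydrogen as neighbours. The drawing specifies the configuration at C3, C2 and C7. Both levels are run on one set of geometries, from B3LYP-D3(BJ)/def2-SVP; each reaction energy is taken between the separate, relaxed molecules of the two sides; the comparison is of electronic energies in the gas phase. At M06-2X/def2-TZVP this step's reaction energy is -53.3 kcal/mol; at ωB97M-V/def2-TZVP it is -56.5 kcal/mol; the shift is -3.2 kcal/mol. Within the class, over 482 counted steps, the same change of level shifts the reaction energy by -1.6 kcal/mol in the median, by -2.5 kcal/mol to -0.8 kcal/mol in eight of ten; this step, not one of those counted, lies under that span. For a further step of this class, take 1.6 kcal/mol off the value at M06-2X/def2-TZVP, and the result estimates its reaction energy at ωB97M-V/def2-TZVP, give or take 0.9 kcal/mol (how far the span above reaches from its median); such a margin covers the move from one level to the other and says nothing of the error left at the second. Applied to this step, the rule turns -53.3 kcal/mol into -54.9 kcal/mol (less 1.6 kcal/mol); at ωB97M-V/def2-TZVP the calculation gives -56.5 kcal/mol; the difference, 1.6 kcal/mol, is outside the margin.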